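Study note, reading the drawing of `O=[c:2]1[o:8][c:1](-c2ccncc2)[n:5][s:6]1>>O=[C:2]=[O:8].c1cc([C:1]#[N+:5][S-:6])ccn1`: C1 carries a pyridine ring, joined through the carbon para to its nitrogen, and C2 carries an exocyclic carbonyl oxygen. The step drawn here, read from left to right, is a loss of carbon dioxide from a 1,3,4-oxathiazol-2-one to a nitrile sulfide.

The reactant `O=[c:2]1[o:8][c:1](-c2ccncc2)[n:5][s:6]1` is a five-membered ring. Its connections: C2 is bonded to O8 and S6, C1 to O8 and N5, and N5 to S6. None of these five ring atoms bears a hydrogen. Two ring bonds break, C1-O8 and S6-C2, and the product side joins no new pair of atoms. One product is carbon dioxide, `O=[C:2]=[O:8]`: C2 sits in the middle, with O8 on one side and the exocyclic oxygen on the other. C2-O8 rises to a double bond. The other product is the nitrile sulfide `[S-:6][N+:5]#[C:1]c1ccncc1`, an open chain running from the pyridine ring through C1 and N5 to S6. C1-N5 is drawn there as a triple bond. N5 carries a formal positive charge and S6 a formal negative charge, and S6 is terminal, bonded to N5 alone.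

The comparison is of electronic energies in the gas phase; each reaction energy is taken between the separate, relaxed molecules of the two sides; one set of geometries, optimised at B3LYP-D3(BJ)/def2-SVP, serves both levels. At B3LYP/def2-SVP this step's reaction energy is 9.8 kcal/mol; at B3LYP-D3(BJ)/def2-SVP it is 14.6 kcal/mol: the reaction energy shifts by +4.8 kcal/mol. Within the class, over 261 counted steps, the median shift is +4.8 kcal/mol, with eight of ten between +4.5 kcal/mol and +5.3 kcal/mol; among those counted, this step lies inside that span. As to a further step of the class, the estimate of the reaction energy at B3LYP-D3(BJ)/def2-SVP is the value at B3LYP/def2-SVP plus 4.8 kcal/mol; the margin is 0.5 kcal/mol, that span's farthest reach from its median; it is the shift's spread that the margin measures: how near either level comes to the true value is another matter. On this step 9.8 kcal/mol plus 4.8 kcal/mol gives 14.6 kcal/mol, which is the value computed at B3LYP-D3(BJ)/def2-SVP to the tenth.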